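What exactly changes between the two sides of this step, atom by atom?

Good question; the place to begin is the drawing and the groups at its reacting atoms: `Brc1ccc([C:7]#[N+:5][CH2-:4])cc1.CC[C:2](C(F)(F)F)=[O:6]>>CC[C@@:2]1(C(F)(F)F)[C:7](c2ccc(Br)cc2)=[N:5][CH2:4][O:6]1`. As drawn, from left to right, this step is a 1,3-dipolar cycloaddition of a nitrile ylide to a carbonyl group.

Take the nitrile ylide, `Brc1ccc([C:7]#[N+:5][CH2-:4])cc1`. C7 carries a phenyl ring with bromine in the para position and is joined to N5 by a triple bond. N5 bears a formal positive charge, and its other neighbour, C4, is a methylene end with a formal negative charge. The partner, `CC[C:2](C(F)(F)F)=[O:6]`, is a ketone: C2 is double-bonded to O6 and carries an ethyl group and a trifluoromethyl group. O6 has C2 as its one neighbour.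

Now the other side, `CC[C@@:2]1(C(F)(F)F)[C:7](c2ccc(Br)cc2)=[N:5][CH2:4][O:6]1`. This molecule has no formal charges and holds a five-membered ring of three carbons, one nitrogen and one oxygen. Two bonds are new. C7-C2 forms, joining the ylide's aryl-bearing carbon to the carbonyl carbon. C4-O6 forms, joining the methylene end to the carbonyl oxygen. C2-O6 drops to a single bond, and the double bond of the ketone is gone. C7 and N5 are joined by a double bond on this side, where the ylide has a triple bond. C7 now has three neighbours: C2, N5 and a carbon of the bromophenyl ring. O6 now has two carbon neighbours, C2 and C4. C2 is bonded to four different groups, the ethyl group, the trifluoromethyl group, C7 and O6, and is drawn with one defined configuration.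

Reaction energies are differences between the separate, relaxed molecules of the two sides; one set of geometries, optimised at B3LYP-D3(BJ)/def2-SVP, serves both levels; electronic energies in the gas phase are used throughout. From B3LYP-D3(BJ)/def2-SVP to ωB97M-V/def2-TZVP this step's reaction energy goes from -59.8 kcal/mol to -64.4 kcal/mol; that is a shift of -4.6 kcal/mol. Among the 66 steps counted for this class, the median shift is -5.9 kcal/mol, with eight of ten between -6.5 kcal/mol and -4.6 kcal/mol; this step is among those counted and lies at the upper end of that span. With a further step of this class in hand, the class's rule gives that step's reaction energy at ωB97M-V/def2-TZVP as the one at B3LYP-D3(BJ)/def2-SVP less 5.9 kcal/mol; 1.3 kcal/mol is the margin (how far that span reaches from its median); what the margin covers is the shift's spread among the counted steps, not the error of either level. Worked on this step, -59.8 kcal/mol less 5.9 kcal/mol makes -65.7 kcal/mol, against -64.4 kcal/mol at ωB97M-V/def2-TZVP; the difference, 1.3 kcal/mol, is inside the margin; without the median shift the two values lie 4.6 kcal/mol apart.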